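The drawing `COC(OC)[C:5]1=[CH:2][CH2:3][C:8]1=O>>COC(OC)[C:5]([CH:2]=[CH2:3])=[C:8]=O` places a dimethoxymethyl group on C5 and a carbonyl oxygen on C8. The step drawn here, read from left to right, is an electrocyclic ring opening of a cyclobutenone to a vinylketene. The reactant is a four-membered ring of C5, C2, C3 and C8, with a double bond between C5 and C2. C5 carries no hydrogen, C2 bears one hydrogen, C3 is a methylene carbon, and C8 is the ketone carbon, joined in the ring to C5 and C3. The dimethoxymethyl group consists of one carbon with one hydrogen and two methoxy groups, and that carbon is the link to C5. In the step, C8-C3 breaks and the ring opens to a chain. C5-C2 drops to a single bond. C2-C3 rises to a double bond. In the product, C3 is the methylene end of the vinyl group on C5. C8-C5 rises to a double bond, and C8 stands between C5 and the oxygen as the central carbon of the ketene unit. Every structure stays as optimised in the gas phase; a solvent model changes the energy alone; all barriers rest on electronic energies from B3LYP-D3(BJ)/def2-SVP; each barrier stands above the reactant at its lowest located minimum. This step's barrier stands at 25.3 kcal/mol in the gas phase and at 25.6 kcal/mol in a conductor-like polarizable continuum model of toluene, and the shift is +0.3 kcal/mol. Among the steps counted for the class, 919 in all, the shifts centre on a median of +0.8 kcal/mol, with eight of ten inside +0.3 kcal/mol to +1.1 kcal/mol; this step, itself counted, lies at the lower edge of that span. Should a further step of the class come up, the barrier in the gas phase plus 0.8 kcal/mol serves as the estimate of the one in the conductor-like model of toluene; the margin on that is 0.5 kcal/mol (so far does the span reach from its median); the margin tells how well the one medium's barrier can stand in for the other's, nothing on the continuum model's accuracy; the margin of this class is larger than half of its median shift (0.5 kcal/mol against 0.8 kcal/mol): in eight of ten counted steps the barrier shifts the same way, by +0.3 kcal/mol at one end and +1.1 kcal/mol at the other. Carried out on this step, the rule gives 25.3 kcal/mol plus 0.8 kcal/mol, that is 26.1 kcal/mol; computed in the conductor-like model of toluene, the barrier is 25.6 kcal/mol, so that 0.5 kcal/mol lies between the two, inside the margin; had nothing been added, only 0.3 kcal/mol would lie between the two: this step is served better without the rule.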